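Start with what sits where in `c1ccc([N+:2](=[CH2:6])[O-:1])cc1.[CH2:3]=[CH2:7]>>c1ccc([N:2]2[CH2:6][CH2:3][CH2:7][O:1]2)cc1`: a phenyl ring on N2, which stands next to both ends of the reacting unit, O1 and C6. C6 is a methylene end that carries hydrogens alone. O1 bears the negative formal charge and N2 the positive one. The partner `[CH2:3]=[CH2:7]` has hydrogens alone on C3 and C7.

The step drawn here, read from left to right, is a 1,3-dipolar cycloaddition of a nitrone to an alkene.

As drawn, C6-C3 and O1-C7 form, and the product has a five-membered ring of N2, C6, C3, C7 and O1. C6-N2 drops to a single bond, and C3-C7 drops to a single bond.

The forecaster reasoned that C6 was an exposed end and that the alkene carried no activating group. The forecaster expected an unremarkable frontier orbital match. The forecaster expected the phenyl ring on N2 to stabilise the reactant and to make the dipole a little less reactive. The forecaster pictured both new bonds forming fairly synchronously in an early transition state. For the whole step, the forecaster reasoned that two pi bonds would be traded for two new sigma bonds. The forecaster thought that lost conjugation at the phenyl ring and the weak nitrogen-oxygen single bond would temper the gain somewhat.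

Convention for these notes: energies are given in electronic energy at ωB97M-V/def2-TZVP//B3LYP-D3(BJ)/def2-SVP in the gas phase and a barrier is counted from the separated molecules, unless something else is named. The climb to the saddle point comes to a barrier of 9.1 kcal/mol above the separated molecules, in electronic energy at ωB97M-V/def2-TZVP//B3LYP-D3(BJ)/def2-SVP in the gas phase. The blind forecast of 16.0 kcal/mol for the barrier in electronic energy above the separated molecules at ωB97M-V/def2-TZVP//B3LYP-D3(BJ)/def2-SVP in the gas phase was 6.9 kcal/mol too high.

Now the starting point of the count. The two partners also form a complex, and that minimum gives a barrier of 11.8 kcal/mol above the complex of the two partners, in electronic energy at ωB97M-V/def2-TZVP//B3LYP-D3(BJ)/def2-SVP in the gas phase.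

How far apart do the two zeros lie? Counted from the complex of the two partners the barrier in electronic energy at B3LYP-D3(BJ)/def2-SVP in the gas phase is 4.2 kcal/mol higher than counted from the separated molecules. One caution: in a basis of this size each partner borrows the other's basis functions once the two are close, which lowers the complex and the transition state by a few kcal/mol against the separated molecules (basis-set superposition).

Next, keep the geometries and change the level. On the geometries optimised at B3LYP-D3(BJ)/def2-SVP, the saddle point's and those of the minima on both sides, the barrier in electronic energy above the separated molecules in the gas phase comes to 3.7 kcal/mol at B3LYP-D3(BJ)/def2-SVP, 3.3 kcal/mol at B3LYP-D3(BJ)/6-31G(d), 9.0 kcal/mol at ωB97X-D/6-311+G(d,p) and 9.1 kcal/mol at ωB97M-V/def2-TZVP. Set against the geometry's own level, in electronic energy in the gas phase, the change from B3LYP-D3(BJ)/def2-SVP to B3LYP-D3(BJ)/6-31G(d)//B3LYP-D3(BJ)/def2-SVP moves the barrier, counted from the separated molecules, by 0.4 kcal/mol: the two values count as about the same. The other hybrid functional in the comparison gives a different answer: in electronic energy in the gas phase, the change from B3LYP-D3(BJ)/def2-SVP to ωB97X-D/6-311+G(d,p)//B3LYP-D3(BJ)/def2-SVP raises the barrier, counted from the separated molecules, by 5.3 kcal/mol.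

Last come the solvent shifts. First solvent, two models: at B3LYP-D3(BJ)/def2-SVP, in electronic energy, a conductor-like polarizable continuum model of acetonitrile in place of the gas phase raises the barrier, counted from the separated molecules, by 2.0 kcal/mol; at B3LYP-D3(BJ)/def2-SVP, in electronic energy, the SMD (solvation model based on density) continuum model of acetonitrile in place of the gas phase moves the barrier, counted from the separated molecules, by 0.8 kcal/mol: the two values count as about the same. Second solvent, same two models: at B3LYP-D3(BJ)/def2-SVP, in electronic energy, a conductor-like polarizable continuum model of toluene in place of the gas phase raises the barrier, counted from the separated molecules, by 1.1 kcal/mol; at B3LYP-D3(BJ)/def2-SVP, in electronic energy, the SMD (solvation model based on density) continuum model of toluene in place of the gas phase moves the barrier, counted from the separated molecules, by 0.4 kcal/mol: the two values count as about the same.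

Now where the step leads. The step has a reaction energy of -36.9 kcal/mol between the minima at the two ends of the path, in electronic energy at ωB97M-V/def2-TZVP//B3LYP-D3(BJ)/def2-SVP in the gas phase. The calculation also has a reaction energy of -33.3 kcal/mol between the minima at the two ends of the path, in electronic energy at B3LYP-D3(BJ)/def2-SVP in the gas phase. The step comes to a reaction energy of -39.6 kcal/mol between the separate, relaxed molecules of the two sides, in electronic energy at ωB97M-V/def2-TZVP//B3LYP-D3(BJ)/def2-SVP in the gas phase. The blind forecast of -38.0 kcal/mol for the reaction energy in electronic energy between the separate, relaxed molecules of the two sides at ωB97M-V/def2-TZVP//B3LYP-D3(BJ)/def2-SVP in the gas phase was 1.6 kcal/mol too high, which counts as a hit.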